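On seeing `CC[C:7]#[N+:2][CH2-:4].CCC/[CH:5]=[CH:9]/C>>CCC[C@@H:5]1[C:7](CC)=[N:2][CH2:4][C@H:9]1C`, the forecaster pictured the carbanion end C4 and the nitrilium carbon C7 as the two terminals of a dipole that would add across the alkene.

As drawn, from left to right, this step is a 1,3-dipolar cycloaddition of a nitrile ylide to an alkene.

Partner A is `[CH2-:4][N+:2]#[C:7]CC`, which bears N2, C4 and C7, and partner B is `C/[CH:9]=[CH:5]/CCC`, which bears C5 and C9. In the drawing, C4 is a methylene end with a formal negative charge. N2 carries a formal positive charge and sits between C4 and C7, and an ethyl group stands on C7. On the other side, C5 bears a propyl group and C9 a methyl group, and a double bond joins these two carbons. Two bonds form, C7-C5 and C4-C9, while C5-C9 drops to a single bond and N2-C7 drops from a triple to a double bond. The product is a five-membered ring of C5, C7, N2, C4 and C9.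

What barrier should such a pair meet? The forecaster reasoned that partner A should be very reactive and should need only modest bending. It expected the propyl, methyl and ethyl groups to raise the barrier slightly. The forecaster judged that the alkene should offer no strong electronic help. It concluded that a very reactive dipole and an unactivated alkene should settle the barrier between them.

What should the transition state look like? The forecaster argued that a low barrier and a strongly exothermic step should place the transition state early. It expected both forming bonds to be still long at that point.

Which of the two forming bonds should be the shorter one? The forecaster thought that C4 should be the strongly nucleophilic end with the larger orbital coefficient, but was probably mistaken, as in such a nitrile ylide that end is usually the nitrilium carbon, here C7. It reasoned that C4-C9 should be the shorter bond, and that C7-C5 should stay longer at a nitrilium carbon that has to bend.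

How high is the climb? The setting, unless another is named: electronic energy, ωB97M-V/def2-TZVP//B3LYP-D3(BJ)/def2-SVP, the gas phase, with a barrier measured from the separated molecules. The calculation gives an 8.6 kcal/mol barrier in electronic energy above the separated molecules at ωB97M-V/def2-TZVP//B3LYP-D3(BJ)/def2-SVP in the gas phase. The blind forecast of 12.0 kcal/mol for the barrier in electronic energy above the separated molecules at ωB97M-V/def2-TZVP//B3LYP-D3(BJ)/def2-SVP in the gas phase came out 3.4 kcal/mol too high.

What does the whole step release? For the two sides of the reaction, the computed result is a reaction energy that comes to -76.9 kcal/mol in electronic energy between the separate, relaxed molecules of the two sides at ωB97M-V/def2-TZVP//B3LYP-D3(BJ)/def2-SVP in the gas phase.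

How long are the forming bonds at the saddle point? The optimised structure has C7-C5 at 2.41 Å at the transition state. The forecast of 2.45 Å for C7-C5 came out 0.04 Å too long, which counts as a hit. The second new bond stands in the same structure with C4-C9 at 2.50 Å. The forecast of 2.25 Å for C4-C9 came out 0.25 Å too short. Side by side, C4-C9 at the transition state, 2.50 Å, is longer than C7-C5, 2.41 Å. The guess that C4-C9 would be the shorter bond does not hold. The finished ring has C7-C5 at 1.53 Å at the product end of the path and C4-C9 at 1.55 Å.

What do the frontier orbitals of the separate molecules offer? Partner A brings the HOMO of partner A at -5.3 eV at B3LYP-D3(BJ)/def2-SVP and the LUMO of partner A at -0.1 eV at B3LYP-D3(BJ)/def2-SVP. Partner B brings the HOMO of partner B at -6.6 eV at B3LYP-D3(BJ)/def2-SVP and the LUMO of partner B at 0.6 eV at B3LYP-D3(BJ)/def2-SVP. Of the two possible pairings, the gap from the HOMO of partner A to the LUMO of partner B at B3LYP-D3(BJ)/def2-SVP, 5.9 eV, is smaller than the gap from the HOMO of partner B to the LUMO of partner A at B3LYP-D3(BJ)/def2-SVP, 6.5 eV.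

Which way has charge moved by the saddle point? Charges are IAO charges and bond orders are Wiberg bond orders in the IAO basis, at B3LYP-D3(BJ)/def2-SVP. Partner A has given up 0.09 e of charge at the transition state, and partner B has taken up 0.09 e of charge at the transition state.

How far have the bonds come? The new bonds appear with a bond order of 0.23 for C7-C5 at the transition state and a bond order of 0.24 for C4-C9. The double bond of partner B shows a bond order of 1.66 for C5-C9, and partner A shows a bond order of 1.43 for C4-N2. In terms of progress, C7-C5 has made 24% of its change in bond order, and C4-C9 has made 24% of its change in bond order. C7-C5 and C4-C9 are about equally far along at the transition state, with a synchronicity of 1.00 at the transition state. Along the path the bonds change in one stage.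

Where, then, does the saddle point lie on the path? On average the two forming bonds stand at 24% of their change in bond order at the transition state. The blind forecast that the transition state would be early holds: the saddle point is early.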